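`Clc1ccccc1[C@@H:7]1[CH:6]=[CH:4][S:5]1`

How far apart do two kinds of calculation put the barrier of this ring opening, and what do I allow for on a next step of its kind?

Let us start with the drawing. An ortho-chlorophenyl group sits on C7, and C7 also carries one hydrogen and a bond to S5, the sulfur of the ring. C4 and C6, the neighbours on the other side of the ring, each carry one hydrogen. Here is the step: `Clc1ccccc1[C@@H:7]1[CH:6]=[CH:4][S:5]1>>Clc1ccccc1/[CH:7]=[CH:6]/[CH:4]=[S:5]`. The step drawn here, read from left to right, is a four-electron ring opening of a 2H-thiete.

The reactant holds a four-membered ring of one sulfur and three carbons, with a double bond between C4 and C6. S5-C7 breaks. C4-C6 drops to a single bond. S5-C4 rises to a double bond, and C6-C7 rises to a double bond. The product is an open chain: S5 stands at its end, bonded to C4 alone, and the new double bond C6-C7 is drawn trans, with the chlorophenyl group on C7.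

On geometries from B3LYP-D3(BJ)/def2-SVP throughout: electronic energies in the gas phase, with barriers from the reactant at its lowest located minimum. This step's barrier reads 15.2 kcal/mol at B3LYP-D3(BJ)/def2-SVP and 23.0 kcal/mol at ωB97M-V/def2-TZVP, a move by +7.8 kcal/mol. In its class 106 steps are computed alike, median move +6.3 kcal/mol; the middle eight tenths reach from +5.5 kcal/mol to +7.8 kcal/mol: this step lies at the upper edge of that span. On a next step computed alike the B3LYP-D3(BJ)/def2-SVP barrier and the class's median together estimate the barrier that ωB97M-V/def2-TZVP would give, allowance 1.5 kcal/mol: of the steps counted, eight of ten or more bear that out. This step's own barriers, 15.2 kcal/mol at B3LYP-D3(BJ)/def2-SVP and 23.0 kcal/mol at ωB97M-V/def2-TZVP, differ by 7.8 kcal/mol; with the median added the sum reads 21.5 kcal/mol and misses by 1.5 kcal/mol: within the allowance. This step is itself among the 106 steps counted.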